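Study note on one step, read from the drawing. Start from what sits on the reacting atoms in `O=S(=O)(c1ccccc1)[N:8]=[N+:1]=[N-:5].CC(=O)[C:6]#[CH:4]>>CC(=O)[c:6]1[n:8](S(=O)(=O)c2ccccc2)[n:1][n:5][cH:4]1`: a phenylsulfonyl group on N8, an acetyl group on C6, a hydrogen on C4. The step drawn here, read from left to right, is a 1,3-dipolar cycloaddition of an azide to an alkyne.

The azide is `[N-:5]=[N+:1]=[N:8]S(=O)(=O)c1ccccc1`: a benzene ring on sulfur, two oxygens on that same sulfur, and a chain of three nitrogens attached through N8. As drawn, N1 is the middle atom and carries the formal plus charge, N5 is the end atom and carries the formal minus charge, and N8 is neutral, bonded to sulfur and to N1. N5 has no substituent.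

The alkyne is `[CH:4]#[C:6]C(C)=O`, with C4 at its open end, bearing the hydrogen, and C6 joined to the carbonyl carbon of the acetyl group. The methyl group and the oxygen of that acetyl group take no part in the bond changes.

Two bonds form, N8-C6 and N5-C4, and none breaks. The drawn pairing puts the nitrogen with the sulfonyl group onto the carbon with the acetyl group, and the end nitrogen onto the carbon with the hydrogen. C6-C4 is drawn triple on the left and as a ring bond on the right. N1-N5 and N1-N8 are each drawn double on the left and as a ring bond on the right.

The product, `CC(=O)[c:6]1[cH:4][n:5][n:1][n:8]1S(=O)(=O)c1ccccc1`, holds a new five-membered ring of three nitrogens and two carbons. In that ring the sulfonyl group stands on N8, the acetyl group on the neighbouring C6, and C4 keeps its hydrogen.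

Barriers from the separated molecules, in electronic energy, in the gas phase, on geometries optimised at B3LYP-D3(BJ)/def2-SVP. This step's barrier reads 8.0 kcal/mol at B3LYP-D3(BJ)/def2-SVP and 13.3 kcal/mol at B3LYP-D3(BJ)/def2-TZVP, a move by +5.3 kcal/mol. Among the 132 steps of its class computed alike the median move is +3.6 kcal/mol; between +3.0 kcal/mol and +4.9 kcal/mol lie eight of ten: this step lies over the upper end of that span. The barrier at B3LYP-D3(BJ)/def2-SVP with the class's median added came within 1.3 kcal/mol of the barrier at B3LYP-D3(BJ)/def2-TZVP in eight of ten or more of these steps: allow for as much on a next step of the class. For this step the sum did not come within the allowance: 11.6 kcal/mol, 1.7 kcal/mol from its barrier at B3LYP-D3(BJ)/def2-TZVP; without the median added the miss is 5.3 kcal/mol; this step is itself among the 132 steps counted.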